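`CCC(=O)[C:4]1=[CH:7][CH2:2][N:8]=[N:9][C@@H:6]1C>>CCC(=O)/[C:4]([CH:7]=[CH2:2])=[CH:6]\C.[N:8]#[N:9]`

`CCOC(=O)[C:4]1=[CH:7][CH2:2][N:8]=[N:9][C@H:6]1C>>CCOC(=O)/[C:4]([CH:7]=[CH2:2])=[CH:6]\C.[N:8]#[N:9]`

Read from left to right, both reactions drawn here are of one class: each is a retro-Diels-Alder loss of dinitrogen from a 3,6-dihydropyridazine to a diene.

Apart from being drawn with opposite configurations at C6, which does not affect the barriers, the two structures differ at one place: the propanoyl member carries a propanoyl group on C4, and the ethoxycarbonyl member carries an ethoxycarbonyl group, an ethyl ester, on that atom. Each reactant is a six-membered ring of four carbon atoms and two nitrogen atoms, running C2, C7, C4, C6, N9, N8. C2 is a methylene carbon between C7 and N8, C7 and C4 share the carbon-carbon double bond of the ring, N8 and N9 share the nitrogen-nitrogen double bond, and C6 bears a methyl group and a hydrogen. In both reactions C2-N8 and C6-N9 break, and the ring opens. C2-C7 rises to a double bond, C4-C6 rises to a double bond, C7-C4 drops to a single bond, and N9-N8 rises to a triple bond. The changed group sits on C4, an atom that keeps all its neighbours; C4 stands next to C6, which loses its bond to N9. Each reaction gives dinitrogen, from N8 and N9, and an open-chain diene with the changed group on C4 and the methyl group on C6. This diene is a ketone in the propanoyl member and an ethyl ester in the ethoxycarbonyl member.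

Both members' barriers are counted from the reactant at its lowest located minimum; no structure is optimised anew for either level: the geometries are those of B3LYP-D3(BJ)/def2-SVP; the barriers are given in electronic energy, in the gas phase; no lower barrier is named where the two lie within 1.0 kcal/mol.

At B3LYP-D3(BJ)/def2-SVP one finds a barrier of 11.6 kcal/mol for the propanoyl member and of 9.5 kcal/mol for the ethoxycarbonyl member, a gap of 2.1 kcal/mol with the ethoxycarbonyl member as the lower.

At B3LYP-D3(BJ)/def2-TZVP the barrier is 9.8 kcal/mol for the propanoyl member and 8.3 kcal/mol for the ethoxycarbonyl member, a gap of 1.5 kcal/mol with the ethoxycarbonyl member as the lower.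

With the change of level the propanoyl member's barrier moves by -1.8 kcal/mol and the ethoxycarbonyl member's by -1.2 kcal/mol; the ethoxycarbonyl member's barrier less the propanoyl member's makes a gap of -2.1 kcal/mol before the change and of -1.5 kcal/mol after, a move of 0.6 kcal/mol.

Across 315 counted pairs of 253 reactions in this class, barriers move by 1.6 kcal/mol in the median, gaps by 0.3 kcal/mol, each taken without its sign; in eight of ten pairs the gap moves by 0.7 kcal/mol at most; counted over the 144 pairs whose gap is called at B3LYP-D3(BJ)/def2-SVP: the same order at B3LYP-D3(BJ)/def2-TZVP in 123, the other order in none, too close to call in 21; this pair is one of those counted.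

Where a further pair of the class comes in, the gap at B3LYP-D3(BJ)/def2-TZVP is usually found within 0.7 kcal/mol of the gap at B3LYP-D3(BJ)/def2-SVP; against a gap's 0.3 kcal/mol, a barrier's own median move is 1.6 kcal/mol: twice as much or more; these numbers are on the change of level alone, not on how true either level is.

With 0.6 kcal/mol, the move of this pair's gap lies within the allowance of 0.7 kcal/mol; the pair's order holds: the ethoxycarbonyl member has the lower barrier at B3LYP-D3(BJ)/def2-SVP and at B3LYP-D3(BJ)/def2-TZVP.

How often such an estimate holds was counted on some computed cases of the class; for further cases it may hold less often.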